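Two bonds are at stake in `O(C[CH:3]=[CH2:4])c1c(O)c(O)cc(CNC(=O)c2cc(O)c(c(c2)O)O)[c:5]1>>C(=O)(c1cc(c(c(c1)O)O)O)NCc1[c:5]2c(OC[C@@H:3]2[CH2:4])c(O)c(c1)O`: C3-C5 and C4-C3. C3-C5 forms, a new bond between the ring carbon C5 and the inner alkene carbon C3. C4-C3 turns into a single bond, and in the product C4 carries the unpaired electron. As drawn, no bond breaks.

The change drawn is a closure of a five-membered ring by an aryl radical onto an allyl group.

What sits on and next to the reacting atoms? In the reactant, C5 carries the unpaired electron and bears no hydrogen. One ring neighbour of C5 holds the ether oxygen of the allyl group, and from that oxygen a methylene group links to C3. The other ring neighbour holds the methylene group of the amide side chain. C3 bears one hydrogen, and C4 is the terminal methylene group.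

How far apart are C3 and C5 at the saddle? The optimised structures give C3-C5 at 2.37 Å at the saddle point, next to C3-C5 measuring 1.53 Å at the path's end.

And what of C4-C3, the alkene bond? The calculation yields C4-C3 of length 1.32 Å at the path's start, C4-C3 measuring 1.34 Å at the transition state, and C4-C3 measuring 1.48 Å at the path's product end.

How high does the barrier lie? For the energies, gas-phase free energy (low modes after Grimme, 1 atm and 298 K) is meant, measured from the minimum at the start of the path. Behind the energies and geometries stands the neural network potential OrbMol v2. The step has a barrier of 3.2 kcal/mol. The path began from one starting conformer.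

Where does the step finish? The calculation closes it with a reaction energy that comes to -32.9 kcal/mol between the two end minima. The potential aims to copy ωB97M-V in def2-TZVPD.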